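Student: How does the chain in `CC(=C/N)/N=N/N` close to the four-membered ring of `CC1=NN(N)C1N`, and how high is the barrier?

Tutor: Let us begin with what the drawing shows. In `C[C:3](/[N:9]=[N:8]/N)=[CH:5]/N` the carbon C5 carries an amino group and a hydrogen and is joined by a double bond to C3. C3 bears a methyl group and is linked by a single bond to N9. N9 is joined by a double bond to N8, and N8 carries a second amino group. The four atoms C5, C3, N9 and N8 make a chain with two double bonds and a single bond between them. In `C[C:3]1=[N:9][N:8](N)[CH:5]1N` the ends of this chain are joined, so a ring of four atoms closes. C5-N8 forms. C3-C5 drops to a single bond, C3-N9 rises to a double bond, and N9-N8 drops to a single bond.

What would one expect from the structures alone? The forecaster reasoned that joining the ends of such a chain is an electrocyclic ring closure. It reasoned that the ends would have to rotate so that C5 and N8 can overlap, and that this twist would take the chain out of conjugation. The forecaster thought the amino group on C5 would stop supporting the open chain once C5 becomes tetrahedral. The amino group on N8 was expected to add lone-pair repulsion in the ring. Both groups should therefore make the closure harder, and a high barrier was expected. The forecaster judged the closure to cost energy overall, so it expected a transition state close to the product. It pictured twist and bond making as going on jointly through a single transition state.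

Now we walk along the path. Two conventions are needed: barriers are counted from the minimum at the reactant end of the path; unless something else is named they are given in electronic energy, in the gas phase, at B3LYP-D3(BJ)/def2-SVP, and the bond orders are of Wiberg's kind, in the IAO basis.

Watch the gap between C5 and N8 on the reactant side of the stretch: at 27% of the stretch of the path in which the bonds change the electronic energy at B3LYP-D3(BJ)/def2-SVP in the gas phase is 46.6 kcal/mol above the minimum at the reactant end of the path, with C5-N8 at 2.29 Å (bond order 0.26).

Where does the top of the path lie? In the calculation the transition state comes at 45% of the stretch of the path in which the bonds change. There the calculation gives a barrier of 49.4 kcal/mol in electronic energy above the minimum at the reactant end of the path at B3LYP-D3(BJ)/def2-SVP in the gas phase. On the same geometry it gives a barrier of 47.5 kcal/mol in electronic energy above the minimum at the reactant end of the path at ωB97M-V/def2-TZVP//B3LYP-D3(BJ)/def2-SVP in the gas phase. On the height, the blind forecast of 38.0 kcal/mol for the barrier in electronic energy above the minimum at the reactant end of the path at B3LYP-D3(BJ)/def2-SVP in the gas phase came out 11.4 kcal/mol too low. On the position, the blind forecast that the transition state would be late does not hold: judged by how far the bond changes have come, the transition state is central.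

Next, look at the same pair of atoms near the product end, where the ring is to be closed: at 97% of the stretch of the path in which the bonds change the electronic energy at B3LYP-D3(BJ)/def2-SVP in the gas phase is 32.9 kcal/mol above the minimum at the reactant end of the path, with C5-N8 at 1.61 Å (bond order 0.83).

That leaves the shape of the path as a whole: the blind forecast that the path would run in one stage holds: the path runs in one stage.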